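Bonds to make and break in `[CH2:1]=[N+:7]=[N-:4].C[C:3](C)=[N:8]C1CC1>>C[C:3]1(C)[CH2:1][N:7]=[N:4][N:8]1C1CC1`: C1-C3 and N4-N8 form, C1-N7 and C3-N8 each drop to a single bond, and no link between two atoms is lost outright.

The step drawn here, read from left to right, is a 1,3-dipolar cycloaddition of a diazo compound to an imine.

The diazo partner is diazomethane. C1 is a methylene end carrying two hydrogens and double-bonded to N7, which holds the formal positive charge. N7 is double-bonded in turn to the terminal N4, which holds the formal negative charge. Neither nitrogen carries a substituent. The imine partner is built on C3, which carries two methyl groups and is double-bonded to N8, and N8 carries a cyclopropyl group.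

The product is neutral, with a new ring through C1, N7, N4, N8 and C3. C3 is now a saturated carbon holding two methyl groups, C1 and N8, and N8 is bonded by single bonds to C3, N4 and the cyclopropyl group.

The two barriers are taken from the separated molecules; one level serves throughout, B3LYP-D3(BJ)/def2-SVP in the gas phase, for geometries and harmonic frequencies too; in this class two molecules meet at the saddle point.

Zero-point energy is what a molecule's vibrations keep at absolute zero; a barrier takes in its change from starting point to saddle point.

This step's barrier is 19.7 kcal/mol in electronic energy and 21.7 kcal/mol with zero-point energy: a correction of +2.0 kcal/mol.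

With 68 of the class's steps counted the median correction is +1.7 kcal/mol; four in five range from +1.3 kcal/mol to +2.1 kcal/mol; the step told here lies inside that range.

The class's lesson for a further step: electronic barrier plus 1.7 kcal/mol for the barrier with zero-point energy; a margin of 0.4 kcal/mol covered at least four in five counted steps.

Here: 19.7 kcal/mol plus 1.7 kcal/mol makes 21.4 kcal/mol, against 21.7 kcal/mol computed: 0.3 kcal/mol apart, inside the margin.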